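How high is the barrier of the step `COc1ccc([C:9](=[O:4])[CH2:2][B:8](C)C)cc1>>COc1ccc([C:9]([O:4][B:8](C)C)=[CH2:2])cc1`, and what does the word barrier mean for a single saddle point?

The carbonyl carbon C9 carries the para-methoxyphenyl ring and the oxygen O4. It is also joined to the methylene carbon C2, and C2 carries boron B8, which bears two methyl groups.

The step drawn here, read from left to right, is a 1,3-shift of boron from carbon to oxygen in an alpha-boryl ketone.

Read from the drawing, B8-O4 forms and B8-C2 breaks, while C2-C9 gains double-bond character and C9-O4 drops to a single bond.

The forecaster reasoned that the empty orbital on boron would reach for the carbonyl oxygen, and that the oxygen would donate readily. It reasoned that the electrons left at C2 would flow into the new carbon-carbon pi bond. The forecaster expected a low barrier. The forecaster judged that the boron-oxygen bond would be much stronger than the boron-carbon bond, and that this gain would outweigh the cost of moving the double bond from oxygen to carbon. The oxygen lone pair should add further stabilization on the product side. The step should therefore be clearly downhill.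

Any number needs a stated convention: barriers are counted from the reactant at its lowest located minimum; unless something else is named they are given in electronic energy, in the gas phase, at ωB97M-V/def2-TZVP//B3LYP-D3(BJ)/def2-SVP. The bare electronic energy gives the step a 7.5 kcal/mol barrier in electronic energy above the reactant at its lowest located minimum at ωB97M-V/def2-TZVP//B3LYP-D3(BJ)/def2-SVP in the gas phase. The blind forecast of 12.0 kcal/mol for the barrier in electronic energy above the reactant at its lowest located minimum at ωB97M-V/def2-TZVP//B3LYP-D3(BJ)/def2-SVP in the gas phase came out 4.5 kcal/mol too high.

The same saddle point can now be read in other kinds of energy. With zero-point energy included, the step has a 7.5 kcal/mol barrier in electronic energy with zero-point energy above the reactant at its lowest located minimum at ωB97M-V/def2-TZVP//B3LYP-D3(BJ)/def2-SVP in the gas phase. Turning to enthalpy, the calculation yields a 6.8 kcal/mol barrier in enthalpy above the reactant at its lowest located minimum at ωB97M-V/def2-TZVP//B3LYP-D3(BJ)/def2-SVP in the gas phase. The harmonic free energy brings a 9.5 kcal/mol barrier in free energy (harmonic, 1 atm) above the reactant at its lowest located minimum at ωB97M-V/def2-TZVP//B3LYP-D3(BJ)/def2-SVP in the gas phase.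

The treatment of low modes after Grimme gives each vibration an entropy between that of a harmonic oscillator and that of a free rotor, closer to the rotor the softer the vibration, and it keeps zero-point energy and enthalpy harmonic.

With that treatment, the step has an 8.6 kcal/mol barrier in free energy (low modes after Grimme, 1 atm) above the reactant at its lowest located minimum at ωB97M-V/def2-TZVP//B3LYP-D3(BJ)/def2-SVP in the gas phase. A change of standard state gives a 9.5 kcal/mol barrier in free energy (harmonic, 1 M) above the reactant at its lowest located minimum at ωB97M-V/def2-TZVP//B3LYP-D3(BJ)/def2-SVP in the gas phase, and for the treatment of low modes an 8.6 kcal/mol barrier in free energy (low modes after Grimme, 1 M) above the reactant at its lowest located minimum at ωB97M-V/def2-TZVP//B3LYP-D3(BJ)/def2-SVP in the gas phase.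

The second question concerns the method applied to fixed structures. Keeping the structures of the saddle point and of the minima on both sides as B3LYP-D3(BJ)/def2-SVP gave them, the barrier in electronic energy above the reactant at its lowest located minimum in the gas phase is 8.3 kcal/mol at B3LYP-D3(BJ)/def2-SVP, 8.5 kcal/mol at B3LYP-D3(BJ)/6-31G(d), 6.8 kcal/mol at M06-2X/def2-TZVP, 10.1 kcal/mol at ωB97X-D/def2-TZVP and 7.5 kcal/mol at ωB97M-V/def2-TZVP. Each of these can be set against the level that produced the geometries. In electronic energy in the gas phase, the change from B3LYP-D3(BJ)/def2-SVP to B3LYP-D3(BJ)/6-31G(d)//B3LYP-D3(BJ)/def2-SVP moves the barrier, counted from the reactant at its lowest located minimum, by 0.2 kcal/mol, which counts as about the same. Next, in electronic energy in the gas phase, the change from B3LYP-D3(BJ)/def2-SVP to M06-2X/def2-TZVP//B3LYP-D3(BJ)/def2-SVP lowers the barrier, counted from the reactant at its lowest located minimum, by 1.5 kcal/mol. Finally, in electronic energy in the gas phase, the change from B3LYP-D3(BJ)/def2-SVP to ωB97X-D/def2-TZVP//B3LYP-D3(BJ)/def2-SVP raises the barrier, counted from the reactant at its lowest located minimum, by 1.8 kcal/mol.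

What remains is where the step leads. The path ends on a reaction energy of -16.1 kcal/mol in electronic energy between the minima at the two ends of the path at ωB97M-V/def2-TZVP//B3LYP-D3(BJ)/def2-SVP in the gas phase. Beside it stands a reaction energy of -16.7 kcal/mol in electronic energy between the minima at the two ends of the path at B3LYP-D3(BJ)/def2-SVP in the gas phase. Then comes a reaction energy of -14.8 kcal/mol in electronic energy between the separate, relaxed molecules of the two sides at ωB97M-V/def2-TZVP//B3LYP-D3(BJ)/def2-SVP in the gas phase. The blind forecast of -20.0 kcal/mol for the reaction energy in electronic energy between the separate, relaxed molecules of the two sides at ωB97M-V/def2-TZVP//B3LYP-D3(BJ)/def2-SVP in the gas phase came out 5.2 kcal/mol too low.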